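`CO[C:7]1=[C:5](c2ccco2)[C@H:9]2CC[C@@H:2]1[C:8]2=[O:4]`

A: The bonds at stake are C9-C8 and C2-C8, and both have to break in `CO[C:7]1=[C:5](c2ccco2)[C@H:9]2CC[C@@H:2]1[C:8]2=[O:4]>>CO[C:7]1=[CH:2]CC[CH:9]=[C:5]1c1ccco1.[C-:8]#[O+:4]`.

A: As drawn, from left to right, this step is a cheletropic loss of carbon monoxide from a cyclic ketone to a diene.

B: What holds C8 in the reactant?

A: C8 is the carbonyl carbon bridging C9 and C2, and it departs with O4 as carbon monoxide. In the drawn product, C5-C7 drops to a single bond, while C9-C5 and C7-C2 each rise to a double bond and C8-O4 rises to a triple bond. What remains is a six-membered ring.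

B: Which groups sit next to the reacting atoms?

A: A methoxy group stands on C7 and a furan ring on C5. C9 neighbours C5, and C2 neighbours C7.

B: The two ends of the bridge differ, then. Do both bonds go at once, or does one go first? Is there an intermediate between them?

A: The path runs in one stage. The path opens with a C9-C8 distance of 1.54 Å at the reactant end of the path and a C2-C8 distance of 1.55 Å.

B: And the saddle point?

A: The optimised structure shows 1.92 Å for C9-C8 and 2.33 Å for C2-C8 at the transition state.

B: How far has each bond come there?

A: The charges are IAO charges and the bond orders are of Wiberg's kind, in the IAO basis, at B3LYP-D3(BJ)/def2-SVP. C9-C8 has made 46% of its change in bond order at the transition state, and C2-C8 has made 70% of its change in bond order. Along the path C9-C8 lags behind C2-C8. Overall, the transition state is central.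

B: What has happened to the departing carbonyl and the ring by then?

A: The calculation has a bond order of 2.20 for C8-O4 at the transition state. In the ring it has a bond order of 1.28 for C9-C5 and a bond order of 1.43 for C7-C2.

B: How high is the climb?

A: The level is ωB97M-V/def2-TZVP//B3LYP-D3(BJ)/def2-SVP in the gas phase, the energies are given in free energy (harmonic, 1 M) and a barrier is counted from the reactant at its lowest located minimum, unless something else is named. The step costs a 35.1 kcal/mol barrier at ωB97M-V/def2-TZVP//B3LYP-D3(BJ)/def2-SVP in the gas phase, in free energy (harmonic, 1 M), above the reactant at its lowest located minimum.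

B: Where does it end?

A: Computed, the step closes with a reaction energy of -5.0 kcal/mol at ωB97M-V/def2-TZVP//B3LYP-D3(BJ)/def2-SVP in the gas phase, in free energy (harmonic, 1 M), between the separate, relaxed molecules of the two sides.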